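The drawn structure is `[nH]1c2cc(ccc2[c:5]([C:2](=[O:1])[NH:6][c:7]2cc(F)cc(c2)F)[cH:3]c1=O)Cl`. Starting at the ring carbonyl of the quinolinone, the walk passes the ring nitrogen with its hydrogen, crosses the fused benzene ring with its chlorine, and reaches C5, which is bonded to C3 in the ring bearing that carbonyl. At C5 sits the amide carbon C2, which carries O1 and joins N6, and N6 holds H6 and, through C7, the difluorophenyl ring. The moving part is the bond C2-N6. No bond forms or breaks: this is a rotation around the carbon-nitrogen bond in an N-aryl amide.

The forecaster read the start as the usual extended secondary amide, with the aryl group on C7 syn to O1 and H6 anti, and the end as the less favoured form, with the difluorophenyl ring folded toward the quinolinone ring on C5. Turning about C2-N6 broke the conjugation of the nitrogen lone pair with the carbonyl, yet the forecaster judged the barrier lower than in a simple alkyl amide, since the released lone pair could conjugate more fully with the ring at C7. The fluorines, by making that ring electron-poor, were taken to help this sharing at the saddle, and also to make the ground-state nitrogen a slightly poorer donor to the carbonyl. The quinolinone ring, pushed out of the carbonyl plane by its ring neighbours, was credited with little cross-conjugation and little steric relief, and the polar saddle was thought to gain nothing from its gas-phase surroundings. The end form was placed a little above the start, having lost the favourable dipole arrangement and brought the rings together, with face-to-face attraction between the electron-poor ring and the larger aromatic ring offsetting part of the repulsion. At the saddle, the forecaster pictured C2-N6 losing its partial double bond character and stretching, with the nitrogen pyramidalized.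

Structures and energies were taken from a neural network potential named OrbMol v2. The side of O1 is held by C7 before the turn and by H6 after the turn. At the transition state C7 and H6 straddle the carbonyl plane and lean toward O1. The dihedral angle O1-C2-N6-H6 reads 69° in the transition state, against about 175° before the turn and about 5° after the turn. C2-N6 is 1.37 Å before the turn, 1.44 Å in the transition structure and 1.37 Å after the turn. At the transition state the sum of the three bond angles at N6 comes to about 340°; it is 360° before the turn and 360° after the turn. A turn about N6-C7 comes with the motion, and the group joined through C2-C5 turns as well. At the saddle point the tilt about C2-C5, counted from flat, comes to about 15°; it is about 50° before the turn and about 65° after the turn. Gas-phase electronic energy is meant, measured from the starting minimum, save where noted. The step requires a 15.9 kcal/mol barrier in electronic energy. The path started from a single initial conformer. The thermal correction gives a barrier of 15.4 kcal/mol in free energy at 298 K, low modes treated after Grimme. The potential was built to copy ωB97M-V/def2-TZVPD. The step ends 2.6 kcal/mol above its start in electronic energy. In free energy at 298 K, end minus start is 2.3 kcal/mol. The profile also gives a barrier of 13.3 kcal/mol in electronic energy for the way back. Only one of the two ways over the top was computed. The guess of 16.0 kcal/mol for the barrier in electronic energy was 0.1 kcal/mol too high. The forecast of 3.0 kcal/mol for end minus start in electronic energy was 0.4 kcal/mol too high. For the axis at the transition state the forecast stood at 1.43 Å, 0.01 Å too short.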